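I start with the drawing. One molecule is the dipole `C=CC[N+:2](=[CH2:4])[O-:5]`. N2 carries an allyl group and the formal positive charge. N2 is double-bonded to the methylene end C4 and single-bonded to O5, which holds the formal negative charge. The other molecule is `C1C[CH:6]=[CH:8]O1`, a ring of five atoms with one oxygen in it. C8 sits next to that ring oxygen. C6 sits next to a ring methylene. Each of these two alkene carbons carries one hydrogen.

The dipole has two ends, C4 and O5. The alkene has two ends, C6 and C8. I see two pairings. One pairing gives `C=CC[N+:2](=[CH2:4])[O-:5].C1C[CH:6]=[CH:8]O1>>C=CC[N:2]1[CH2:4][C@H:8]2OCC[C@H:6]2[O:5]1`. There C4-C8 forms and O5-C6 forms. Path 4 and path 3 make these bonds. The other pairing gives `C=CC[N+:2](=[CH2:4])[O-:5].C1C[CH:6]=[CH:8]O1>>C=CC[N:2]1[CH2:4][C@H:6]2CCO[C@H:8]2[O:5]1`. There C4-C6 forms and O5-C8 forms. Path 2 and path 1 make these bonds. In both pairings C4-N2 drops to a single bond, and C6-C8 drops to a single bond. The reacting atoms form a ring of five atoms in all four paths. The paths with the same bonds still go by different names. Path 4 and path 2 are exo. Path 3 and path 1 are endo.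

Before any number, I set down what a forecaster expected from the structures. The forecaster reasoned that the ring oxygen would polarise the double bond. The forecaster reasoned that C6 would be the nucleophilic carbon and that C8 would be the electrophilic one. The forecaster reasoned that C4 would be the electrophilic end of the dipole and that O5 would be the nucleophilic end. The forecaster expected that C4 would pair with C6 and that O5 would pair with C8. The forecaster judged that C8 would be stabilised between two oxygens in the product, and that part of this would be felt at the transition state. The forecaster expected that path 1 and path 2 would lie well below path 3 and path 4. The forecaster reasoned that exo would keep the alkene's ring away from the allyl chain, and that endo would gain little. The forecaster expected that exo would lie below endo in each pairing. The forecaster expected that the barriers would rise from path 2 to path 1, then path 4, then path 3.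

The setting, unless another is named: electronic energy, ωB97M-V/def2-TZVP//B3LYP-D3(BJ)/def2-SVP, the gas phase, with a barrier measured from the separated molecules. As to the four barriers, the blind forecast that the barriers would rise in the order path 2, path 1, path 4 and path 3 holds as far as the calculation tells them apart: in rising order of the barrier in electronic energy above the separated molecules at ωB97M-V/def2-TZVP//B3LYP-D3(BJ)/def2-SVP in the gas phase: path 2, 11.1 kcal/mol; path 4, 13.6 kcal/mol, and path 1, 14.1 kcal/mol, about the same; path 3, 17.1 kcal/mol. At this level, though, the barrier of path 1 lies close to that of path 4, not well below it as the forecaster expected.

Now I set the two exo paths side by side. Path 2 is favoured over path 4, of the paths computed. In numbers, the barrier in electronic energy above the separated molecules at ωB97M-V/def2-TZVP//B3LYP-D3(BJ)/def2-SVP in the gas phase of path 4 lies 2.5 kcal/mol above that of path 2. Path 1 makes the same bonds as path 2. The barrier in electronic energy above the separated molecules at ωB97M-V/def2-TZVP//B3LYP-D3(BJ)/def2-SVP in the gas phase of path 1 lies 3.0 kcal/mol above that of path 2. Path 3 makes the same bonds as path 4. The barrier in electronic energy above the separated molecules at ωB97M-V/def2-TZVP//B3LYP-D3(BJ)/def2-SVP in the gas phase of path 3 lies 6.0 kcal/mol above that of path 2.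

Next I go to the transition states. The bond orders are of Wiberg's kind, in the IAO basis and the charges are IAO charges, at B3LYP-D3(BJ)/def2-SVP. The transition state is early in all four paths. I take path 4 first: on average the two forming bonds stand at 38% of their change in bond order at the transition state of path 4. Then path 3: on average the two forming bonds stand at 38% of their change in bond order at the transition state of path 3. Then path 2: on average the two forming bonds stand at 32% of their change in bond order at the transition state of path 2. Then path 1: on average the two forming bonds stand at 33% of their change in bond order at the transition state of path 1.

How evenly do the two new bonds share the work? Path 4 shows a synchronicity of 0.93 at the transition state of path 4, and path 3 shows a synchronicity of 0.91 at the transition state of path 3. Path 2 shows a synchronicity of 0.87 at the transition state of path 2, and path 1 shows a synchronicity of 0.81 at the transition state of path 1.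

Now I look at the carbons. Path 2 carries -0.19 e on C4 at the transition state of path 2, -0.24 e on C6 and 0.11 e on C8. Path 4 carries -0.21 e on C4 at the transition state of path 4, 0.02 e on C8 and -0.12 e on C6.

That leaves the oxygen of the dipole. In rising order of the charge on O5 at the transition state: path 1, -0.49 e, and path 2, -0.48 e, about the same; path 3, -0.45 e, and path 4, -0.45 e, about the same. Does the charge on O5 at the transition state go along with the barrier here?

Among the four paths, in every pair that differs in both, the lower barrier in electronic energy above the separated molecules at ωB97M-V/def2-TZVP//B3LYP-D3(BJ)/def2-SVP in the gas phase goes with the more negative charge on O5 at the transition state; in two further pairs the barrier differs though that charge does not.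

Now the reaction energies. In rising order of the reaction energy in electronic energy between the separate, relaxed molecules of the two sides at ωB97M-V/def2-TZVP//B3LYP-D3(BJ)/def2-SVP in the gas phase: path 1, -41.4 kcal/mol, and path 2, -41.4 kcal/mol, about the same; path 3, -38.0 kcal/mol, and path 4, -38.0 kcal/mol, about the same. Does the reaction energy go along with the barrier here?

Among the four paths, in every pair that differs in both, the lower barrier in electronic energy above the separated molecules at ωB97M-V/def2-TZVP//B3LYP-D3(BJ)/def2-SVP in the gas phase goes with the lower reaction energy between the separate, relaxed molecules of the two sides; in two further pairs the barrier differs though the reaction energy does not.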